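Question: which bonds change in this step, what is the gap between its barriers at two levels of calculation, and what allowance does that leave for a next step of its class?

In `[H]/[N:1]=[CH:5]\N.C[CH:4](N)[OH:2]>>C[C:4](N)=[O:2].N[CH2:5][NH2:1]`, the reacting carbon C4 bears a methyl group, an amino group, the hydrogen H4 and the hydroxyl oxygen O2 with its hydrogen H2, and the reacting carbon C5 bears an amino group and one hydrogen beside its double bond to N1, which carries one hydrogen.

A carbon-hydrogen bond forms, a hydrogen-nitrogen bond forms, a carbon-hydrogen bond breaks, a hydrogen-oxygen bond breaks, a carbon-oxygen single bond becomes a double bond and a carbon-nitrogen double bond becomes a single bond: this pattern the step shares with the other members of its class, steps that start from two molecules, all from a public data set, all recomputed alike.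

The sorting looks at the changing bonds and at which of them share an atom, at nothing beyond in the molecules; the members hold up to 8 non-hydrogen atoms.

The two molecules are formamidine, `[H]/[N:1]=[CH:5]\N`, and the amino alcohol `C[CH:4](N)[OH:2]`. H4 passes from C4 to C5: H4-C4 breaks and C5-H4 forms. H2 passes from O2 to N1: H2-O2 breaks and N1-H2 forms. C4-O2 rises to a double bond, and C5-N1 drops to a single bond. At the saddle point the reacting atoms form a ring of six atoms: C4, O2, H2, N1, C5 and H4. In the products, C4 is the carbonyl carbon of acetamide, `CC(N)=O`, and C5 is the methylene carbon of methanediamine, `N[CH2:5][NH2:1]`, with N1 now an amino nitrogen.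

The geometries come from B3LYP-D3(BJ)/def2-SVP; the barriers, electronic energies in the gas phase, count from the separated molecules.

From B3LYP-D3(BJ)/def2-SVP to ωB97M-V/def2-TZVP this step's barrier goes from 18.0 kcal/mol to 28.8 kcal/mol: by +10.8 kcal/mol.

That move has a median of +10.7 kcal/mol in its class (31 steps computed alike) and runs from +9.0 kcal/mol to +11.2 kcal/mol in eight of ten: this step lies inside that span.

For a next step computed alike expect the barrier at ωB97M-V/def2-TZVP within 1.7 kcal/mol of its barrier at B3LYP-D3(BJ)/def2-SVP plus the class's median: it held in eight of ten or more of these steps.

10.8 kcal/mol is this step's miss with nothing added, 0.1 kcal/mol its miss with the median added (18.0 kcal/mol gives 28.7 kcal/mol, against 28.8 kcal/mol at ωB97M-V/def2-TZVP); the second is within the allowance.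

This step belongs to the 31 steps counted.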